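`C[C:4]#[N+:10][CH-:9]/[CH:8]=[C:7](/c1cccc(C#N)c1)[CH3:5]`

Start with what the drawing can vouch for. C5 is a methyl carbon and carries H5. It stands on C7, which also bears a phenyl ring with a cyano group in the meta position. C7 is double-bonded to C8, and C8 is joined to C9, the carbon with the formal negative charge. C9 is joined to N10, which has the formal positive charge, and N10 is triple-bonded to C4. The one other group on C4 is a methyl group.

The reaction as drawn is `C[C:4]#[N+:10][CH-:9]/[CH:8]=[C:7](/c1cccc(C#N)c1)[CH3:5]>>C/[CH:4]=[N:10]/[CH:9]=[CH:8]\[C:7](c1cccc(C#N)c1)=[CH2:5]`

The step drawn here, read from left to right, is a [1,6] shift of hydrogen from a methyl group, cis to the dipole on the far carbon of the vinyl group, to the nitrile carbon of a C-vinyl nitrile ylide, giving a 2-azatriene.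

One bond must form, H5-C4, and one must break, H5-C5. In the drawing, C5-C7 rises to a double bond, C8-C9 rises to a double bond, C7-C8 drops to a single bond and C4-N10 drops from a triple to a double bond.

What has to be known before anyone quotes a barrier for this shift? How high is the saddle point? From which starting point is that height counted, and what becomes of the number when the starting point moves? What happens when the same geometries receive their energies at other levels? And where does the step end?

Any energy needs its terms fixed. The setting, unless another is named: electronic energy, ωB97M-V/def2-TZVP//B3LYP-D3(BJ)/def2-SVP, the gas phase, with a barrier measured from the reactant at its lowest located minimum. For the saddle point of this shift, the calculation finds a barrier of 13.9 kcal/mol above the reactant at its lowest located minimum, in electronic energy at ωB97M-V/def2-TZVP//B3LYP-D3(BJ)/def2-SVP in the gas phase.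

Is that the only honest count? The minimum at the reactant end of the path offers a second starting point. The same saddle point then has a barrier of 11.9 kcal/mol above the minimum at the reactant end of the path, in electronic energy at ωB97M-V/def2-TZVP//B3LYP-D3(BJ)/def2-SVP in the gas phase.

Now hold the geometries fixed and ask what the choice of level does to the first count. Keeping the structures of the saddle point and of the minima on both sides as B3LYP-D3(BJ)/def2-SVP gave them, the barrier in electronic energy above the reactant at its lowest located minimum in the gas phase is 12.7 kcal/mol at B3LYP-D3(BJ)/def2-SVP, 13.8 kcal/mol at B3LYP-D3(BJ)/def2-TZVP, 14.6 kcal/mol at M06-2X/6-311+G(d,p), 13.9 kcal/mol at M06-2X/6-31G(d) and 13.9 kcal/mol at ωB97M-V/def2-TZVP.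

How large are the shifts against the level that produced the geometries? In electronic energy in the gas phase, the change from B3LYP-D3(BJ)/def2-SVP to M06-2X/6-311+G(d,p)//B3LYP-D3(BJ)/def2-SVP raises the barrier, counted from the reactant at its lowest located minimum, by 1.9 kcal/mol. Likewise, in electronic energy in the gas phase, the change from B3LYP-D3(BJ)/def2-SVP to M06-2X/6-31G(d)//B3LYP-D3(BJ)/def2-SVP raises the barrier, counted from the reactant at its lowest located minimum, by 1.2 kcal/mol.

One question remains: where does the step lead? The path ends at `C=C(/C=C\N=C\C)c1cccc(C#N)c1`. The step has a reaction energy that comes to -16.6 kcal/mol between the minima at the two ends of the path, in electronic energy at B3LYP-D3(BJ)/def2-SVP in the gas phase. It also has a reaction energy that comes to -24.6 kcal/mol between the minima at the two ends of the path, in electronic energy at ωB97M-V/def2-TZVP//B3LYP-D3(BJ)/def2-SVP in the gas phase.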